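`C/[CH:6]=[N+:5](/C)[O-:8].C[C:2](C)=[CH:7]C(F)F`

The one position that varies in this series is the group on C7 of the alkene, and five groups are tried there: difluoromethyl, ethyl, cyanomethyl, trifluoromethoxy and trifluoromethyl. The difluoromethyl member serves as the drawn case: `C/[CH:6]=[N+:5](/C)[O-:8].C[C:2](C)=[CH:7]C(F)F>>C[C@H:6]1[N:5](C)[O:8][C@@H:7](C(F)F)[C:2]1(C)C`. The dipole `C/[CH:6]=[N+:5](/C)[O-:8]` is common to all five, with a formal positive charge on N5 and a formal negative charge on O8, and each alkene keeps two methyl groups on C2, as in `C[C:2](C)=[CH:7]C(F)F`. In every member two bonds form, C6-C2 and O8-C7, and the reacting atoms C6, N5, O8, C7 and C2 make up a ring of five atoms at the transition state. In the drawn product, `C[C@H:6]1[N:5](C)[O:8][C@@H:7](C(F)F)[C:2]1(C)C`, C6-N5 drops to a single bond and C2-C7 drops to a single bond. The drawn product carries no formal charges. Every product is a saturated ring of five atoms holding N5 and O8 side by side, with a methyl group on C6, a methyl group on N5, two methyl groups on C2 and the varied group on C7.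

The varied group sits directly on a reacting atom: C7 is the alkene carbon that takes up O8, and C2, the carbon that takes up C6, stands one bond away from it. As drawn, the five fall into three groups by the atom next to C7. In the difluoromethyl and trifluoromethyl members C7 bears a carbon that carries fluorine atoms, two in one case and three in the other, as in `C[C:2](C)=[CH:7]C(F)(F)F`. In the ethyl and cyanomethyl members C7 bears a methylene carbon, which carries a methyl group in `CC[CH:7]=[C:2](C)C` and a cyano group in `C[C:2](C)=[CH:7]CC#N`. In the trifluoromethoxy member, `C[C:2](C)=[CH:7]OC(F)(F)F`, C7 bears an oxygen atom, and that oxygen carries the carbon with three fluorine atoms.

Several things stay open at this point. How high is the climb for each group on C7? Does the barrier move with the reaction energy? And what happens at the transition state itself, in how evenly the two new bonds grow and in the charges on the atoms that meet?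

What follows is electronic energy at ωB97M-V/def2-TZVP on geometries from B3LYP-D3(BJ)/def2-SVP in the gas phase, with each barrier counted from the separated molecules, wherever nothing else is named. For one pair taken from different drawn groups, the barrier in electronic energy above the separated molecules at ωB97M-V/def2-TZVP//B3LYP-D3(BJ)/def2-SVP in the gas phase for the difluoromethyl member, 18.9 kcal/mol, and that for the ethyl member, 19.4 kcal/mol, are about the same. A second pair crosses the drawn groups as well: the barrier in electronic energy above the separated molecules at ωB97M-V/def2-TZVP//B3LYP-D3(BJ)/def2-SVP in the gas phase for the cyanomethyl member, 18.1 kcal/mol, is lower than that for the trifluoromethoxy member, 20.1 kcal/mol. The calculation places the fifth member with a barrier for the trifluoromethyl member of 20.0 kcal/mol in electronic energy above the separated molecules at ωB97M-V/def2-TZVP//B3LYP-D3(BJ)/def2-SVP in the gas phase. The computed values cover a range of 2.0 kcal/mol between the lowest and the highest value of the barrier in electronic energy above the separated molecules at ωB97M-V/def2-TZVP//B3LYP-D3(BJ)/def2-SVP in the gas phase in the series.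

Now the reaction energies. In rising order of the reaction energy in electronic energy between the separate, relaxed molecules of the two sides at ωB97M-V/def2-TZVP//B3LYP-D3(BJ)/def2-SVP in the gas phase: the trifluoromethoxy member, -36.2 kcal/mol; the cyanomethyl member, -33.0 kcal/mol, and the ethyl member, -32.4 kcal/mol, and the difluoromethyl member, -32.1 kcal/mol, about the same; the trifluoromethyl member, -29.7 kcal/mol. Does the reaction energy go along with the barrier here? Among the five members, in two of the four pairs that differ in both, the lower barrier in electronic energy above the separated molecules at ωB97M-V/def2-TZVP//B3LYP-D3(BJ)/def2-SVP in the gas phase goes with the lower reaction energy between the separate, relaxed molecules of the two sides, in the other two with the higher: the two do not go one way together; in one further pair the barrier differs though the reaction energy does not. The transition states come next. The bond orders are of Wiberg's kind, in the IAO basis and the charges are IAO charges, at B3LYP-D3(BJ)/def2-SVP.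

How evenly do the two new bonds grow in each member? For the two groups with fluorine on the carbon next to C7, the optimised structures give a synchronicity of 0.94 at the transition state of the difluoromethyl member and a synchronicity of 0.92 at the transition state of the trifluoromethyl member. The members with a methylene carbon on C7 show a synchronicity of 0.95 at the transition state of the ethyl member and a synchronicity of 0.96 at the transition state of the cyanomethyl member. At the transition state of the ethyl member, C6-C2 and O8-C7 are about equally far along, and C6-C2 and O8-C7 are about equally far along at the transition state of the cyanomethyl member. The member with an oxygen atom on C7 has a synchronicity of 0.90 at the transition state of the trifluoromethoxy member.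

How far along are the forming bonds at that point? On average the two forming bonds stand at 41% of their change in bond order at the transition state of the difluoromethyl member, and the transition state of the difluoromethyl member is central. In the same way, on average the two forming bonds stand at 41% of their change in bond order at the transition state of the trifluoromethyl member, and the transition state of the trifluoromethyl member is central. Among the members with a methylene carbon, on average the two forming bonds stand at 39% of their change in bond order at the transition state of the ethyl member, and the transition state of the ethyl member is early. Likewise, on average the two forming bonds stand at 40% of their change in bond order at the transition state of the cyanomethyl member, and the transition state of the cyanomethyl member is early. The oxygen-linked group completes the set: on average the two forming bonds stand at 38% of their change in bond order at the transition state of the trifluoromethoxy member, and the transition state of the trifluoromethoxy member is early.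

What charge does the atom bearing the varied group carry at the transition state? The calculation places -0.13 e on C7 at the transition state of the difluoromethyl member, and beside it stands -0.15 e on C7 at the transition state of the trifluoromethyl member. The methylene pair shows -0.07 e on C7 at the transition state of the ethyl member and -0.07 e on C7 at the transition state of the cyanomethyl member. The oxygen-linked group gives 0.09 e on C7 at the transition state of the trifluoromethoxy member.

O8 is the atom of the dipole that closes onto C7. What charge does it carry at the same transition states? The two fluorinated carbon groups give -0.43 e on O8 at the transition state of the difluoromethyl member and -0.41 e on O8 at the transition state of the trifluoromethyl member. The methylene pair has -0.46 e on O8 at the transition state of the ethyl member and -0.44 e on O8 at the transition state of the cyanomethyl member. The oxygen-linked group shows -0.45 e on O8 at the transition state of the trifluoromethoxy member.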